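I start with `C[C:6]#[N+:3][O-:9]`. C6 carries a methyl group and is triply bonded to N3, which bears the positive charge, and O9 on N3 bears the negative charge. Then `CS[C:2]1=[CH:5]C(=O)C=CC1=O`. C2 and C5 are the two carbons of a double bond in a ring of six atoms. C2 carries a methylthio group and sits next to a ring carbonyl. C5 carries a hydrogen and sits next to the other ring carbonyl. The product is `CS[C@:2]12C(=O)C=CC(=O)[C@H:5]1[O:9][N:3]=[C:6]2C`.

I read the changes off the drawings: C6-C2 forms, O9-C5 forms, C6-N3 drops to a double bond, and C2-C5 drops to a single bond. As drawn, from left to right, this step is a 1,3-dipolar cycloaddition of a nitrile oxide to an alkene. The reacting atoms make a ring of five atoms at the transition state.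

How high is this saddle point? Which kind of energy do I quote it in? From which zero do I count it? I settle the convention now: energies are given in electronic energy at ωB97M-V/def2-TZVP//B3LYP-D3(BJ)/def2-SVP in the gas phase and a barrier is counted from the separated molecules, unless something else is named.

I begin with the bare electronic energy, and the calculation gives a barrier that comes to 12.9 kcal/mol in electronic energy above the separated molecules at ωB97M-V/def2-TZVP//B3LYP-D3(BJ)/def2-SVP in the gas phase. Zero-point energy is the next term, and with it I write a barrier that comes to 13.5 kcal/mol in electronic energy with zero-point energy above the separated molecules at ωB97M-V/def2-TZVP//B3LYP-D3(BJ)/def2-SVP in the gas phase. Enthalpy comes next, and I have a barrier that comes to 13.0 kcal/mol in enthalpy above the separated molecules at ωB97M-V/def2-TZVP//B3LYP-D3(BJ)/def2-SVP in the gas phase.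

The free energy of activation is the difference in free energy between the transition state and the reactants, the quantity that enters the rate of a step. I now write a barrier that comes to 25.0 kcal/mol in free energy (harmonic, 1 atm) above the separated molecules at ωB97M-V/def2-TZVP//B3LYP-D3(BJ)/def2-SVP in the gas phase. The low modes get their own treatment, and I arrive at a barrier that comes to 26.0 kcal/mol in free energy (low modes after Grimme, 1 atm) above the separated molecules at ωB97M-V/def2-TZVP//B3LYP-D3(BJ)/def2-SVP in the gas phase. The standard state is the last switch, and with it I reach a barrier that comes to 23.2 kcal/mol in free energy (harmonic, 1 M) above the separated molecules at ωB97M-V/def2-TZVP//B3LYP-D3(BJ)/def2-SVP in the gas phase. Both switches at once leave me with a barrier that comes to 24.1 kcal/mol in free energy (low modes after Grimme, 1 M) above the separated molecules at ωB97M-V/def2-TZVP//B3LYP-D3(BJ)/def2-SVP in the gas phase.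

Now the zero. The two partners can also start as a complex. From that minimum I count a barrier that comes to 21.0 kcal/mol in electronic energy above the complex of the two partners at ωB97M-V/def2-TZVP//B3LYP-D3(BJ)/def2-SVP in the gas phase. The same saddle point, in free energy, stands at a barrier that comes to 22.0 kcal/mol in free energy (harmonic, 1 M) above the complex of the two partners at ωB97M-V/def2-TZVP//B3LYP-D3(BJ)/def2-SVP in the gas phase. Counted from the complex of the two partners the barrier in electronic energy at B3LYP-D3(BJ)/def2-SVP in the gas phase is 10.8 kcal/mol higher than counted from the separated molecules. Keep basis-set superposition in mind: with a double-zeta basis, partners that sit close use each other's basis functions, so the complex and the saddle point both come out a few kcal/mol too low relative to the separated molecules.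

Where does the step lead? The step has a -17.5 kcal/mol reaction energy in electronic energy between the minima at the two ends of the path at B3LYP-D3(BJ)/def2-SVP in the gas phase. The step also has a -27.8 kcal/mol reaction energy in electronic energy between the minima at the two ends of the path at ωB97M-V/def2-TZVP//B3LYP-D3(BJ)/def2-SVP in the gas phase.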